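Question: in the step `CC(C)(c1ccco1)[C:4]#[CH:7].C1CO[BH:6]O1>>CC(C)(c1ccco1)/[CH:4]=[CH:7]/[B:6]1OCCO1`, which bonds are made and broken, what sits at the reacting atoms, and what does the calculation give for the step?

Two bonds have to be made, C7-B6 and C4-H6, and one has to be broken, B6-H6. As drawn, from left to right, this step is a hydroboration of an alkyne by a free monomeric borane, boron and hydrogen adding to one side over four centres. The molecule on the left is a terminal alkyne: a triple bond joins C7 and C4, C7 carries one hydrogen, and C4 carries a carbon that bears two methyl groups and a furan ring, attached through the ring carbon next to the ring oxygen. The second molecule is a five-membered ring built from one boron, two oxygens and two methylene carbons. Its boron is B6, which is bonded to the two ring oxygens and to H6. The right-hand side is one molecule, an alkenyl boronic ester. H6 passes from B6 to C4, the inner carbon of the alkyne, which then carries H6 and the carbon with the methyl groups and the furan ring. B6 is bonded to C7, the end carbon of the chain, and C7 carries B6 and its one hydrogen. C7 and C4 are joined by a double bond in the drawn product, and B6 stands trans across it to the carbon with the methyl groups and the furan ring.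

By reaction energy is meant the difference between the separate, relaxed molecules of the two sides; the comparison is of electronic energies in the gas phase; both levels are run on one set of geometries, from B3LYP-D3(BJ)/def2-SVP. This step's reaction energy is -53.6 kcal/mol at B3LYP-D3(BJ)/def2-SVP and -50.0 kcal/mol at ωB97M-V/def2-TZVP: a shift of +3.6 kcal/mol. For this class (155 counted steps), the shift has its median at +3.7 kcal/mol; +2.9 kcal/mol to +4.3 kcal/mol holds eight of ten; this step, one of those counted, lies inside that span. As to a further step of the class, the class's rule gives that step's reaction energy at ωB97M-V/def2-TZVP as the one at B3LYP-D3(BJ)/def2-SVP plus 3.7 kcal/mol, give or take 0.8 kcal/mol (how far that span reaches from its median); the margin is on the shift between the two levels alone, not on how accurate either level is. On this step: -53.6 kcal/mol plus 3.7 kcal/mol gives -49.9 kcal/mol; the value computed at ωB97M-V/def2-TZVP is -50.0 kcal/mol; the difference, 0.1 kcal/mol, is inside the margin; taken over unchanged, the value at B3LYP-D3(BJ)/def2-SVP would lie 3.6 kcal/mol from the one at ωB97M-V/def2-TZVP.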